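`N[C:1](N)=[N:5][C:4](=O)[NH:9]O`

Four atoms carry every change in this step: C1, N5, C4 and N9, which form a ring of four reacting atoms at the saddle point. The step itself is `N[C:1](N)=[N:5][C:4](=O)[NH:9]O>>N[C:1](N)([N:5]=[C:4]=O)[NH:9]O`.

What do the drawn structures say about the reactant? In `N[C:1](N)=[N:5][C:4](=O)[NH:9]O`, C1 bears two amino groups and a double bond to N5. N5 is joined to the carbonyl carbon C4, and C4 carries N9, the nitrogen that holds a hydrogen and a hydroxyl group.

Which bonds have to change to reach `N[C:1](N)([N:5]=[C:4]=O)[NH:9]O`? N9-C4 breaks and N9-C1 forms, so the hydroxyamino group moves from one carbon to the other. C1-N5 drops to a single bond. C4-N5 rises to a double bond, which leaves an isocyanate group on N5. C1 ends with four single bonds, all of them to nitrogen.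

Where were the geometries found? The saddle point and the minima on both sides of it were optimised at B3LYP-D3(BJ)/def2-SVP. Every other level named below is a single point on those structures.

Before any energy is named, a convention is needed: the level is B3LYP-D3(BJ)/def2-SVP in the gas phase and the energies are given in electronic energy, unless something else is named; a barrier is counted from the minimum at the reactant end of the path.

How high is the barrier, and what does each of the other levels make of it? On the optimised structures, the barrier in electronic energy above the minimum at the reactant end of the path in the gas phase, always with the saddle point and the minima on both sides as optimised at B3LYP-D3(BJ)/def2-SVP, comes to 35.4 kcal/mol at B3LYP-D3(BJ)/def2-SVP, 35.8 kcal/mol at B3LYP/def2-SVP, 36.4 kcal/mol at M06-2X/def2-TZVP and 34.4 kcal/mol at ωB97M-V/def2-TZVP.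

How does the product end compare in energy with the reactant end? The geometry's own level yields a reaction energy of 16.8 kcal/mol in electronic energy between the minima at the two ends of the path at B3LYP-D3(BJ)/def2-SVP in the gas phase. Leaving out the dispersion term, one obtains a reaction energy of 16.9 kcal/mol in electronic energy between the minima at the two ends of the path at B3LYP/def2-SVP//B3LYP-D3(BJ)/def2-SVP in the gas phase. The next level in the series has a reaction energy of 13.6 kcal/mol in electronic energy between the minima at the two ends of the path at M06-2X/def2-TZVP//B3LYP-D3(BJ)/def2-SVP in the gas phase. The remaining one comes to a reaction energy of 13.6 kcal/mol in electronic energy between the minima at the two ends of the path at ωB97M-V/def2-TZVP//B3LYP-D3(BJ)/def2-SVP in the gas phase.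

How far does the barrier move when the level changes? Taking the levels in the same order, set against B3LYP-D3(BJ)/def2-SVP, B3LYP/def2-SVP//B3LYP-D3(BJ)/def2-SVP moves the barrier, counted from the minimum at the reactant end of the path, by 0.4 kcal/mol, which counts as about the same, both in electronic energy in the gas phase. At the other end of the series, set against B3LYP-D3(BJ)/def2-SVP, ωB97M-V/def2-TZVP//B3LYP-D3(BJ)/def2-SVP moves the barrier, counted from the minimum at the reactant end of the path, by 1.0 kcal/mol, which counts as about the same, both in electronic energy in the gas phase.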